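`CC(C)(C)c1ccc[c:9]([O:4][C:6](C)=[S:7])c1>>CC(C)(C)c1ccc[c:9]([S:7][C:6](C)=[O:4])c1`

`C[C:6](=[S:7])[O:4][c:9]1cccc(-c2c(F)c(F)c(F)c(F)c2F)c1>>C[C:6]([S:7][c:9]1cccc(-c2c(F)c(F)c(F)c(F)c2F)c1)=[O:4]`

The two reactions drawn here belong to one class: read from left to right, each is a 1,3 shift of an aryl group from oxygen to sulfur in O-aryl thiono compounds.

Both reactions share one reacting core. In the tert-butyl member and in the pentafluorophenyl member alike, the ring carbon C9 bears the oxygen atom O4, and O4 is joined by a single bond to C6, which carries a methyl group and a double bond to the sulfur atom S7. In the same step of each reaction, C9-S7 forms, C9-O4 breaks, O4-C6 rises to a double bond, and C6-S7 drops to a single bond. The two members differ in one group on the benzene ring. In the tert-butyl member this is a tert-butyl group, a central carbon with three methyl groups. In the pentafluorophenyl member it is a pentafluorophenyl group, a second benzene ring attached through a carbon-carbon bond and carrying fluorine on all five free positions. In both members the group stands meta to C9, with one ring carbon bearing hydrogen between C9 and the carbon that carries the group. That places the group on no reacting atom and on no ring neighbour of C9, further off along the ring. The products keep the methyl group on C6 and the changed group at its ring position, with the ring now on S7 and a carbonyl group at C6.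

Each structure is optimised at B3LYP-D3(BJ)/def2-SVP, and the harmonic frequencies are computed on it at the same level; a gap is called only where it is larger than 1.0 kcal/mol; a barrier means, for both members, the height above the reactant at its lowest located minimum; the level and the medium stay the same throughout: B3LYP-D3(BJ)/def2-SVP, in the gas phase; for the free energies every molecule counts as an ideal gas at 1 atm and 298.15 K.

In electronic energy the calculation gives 42.2 kcal/mol for the tert-butyl member and 41.5 kcal/mol for the pentafluorophenyl member: the two lie 0.7 kcal/mol apart, too close to call.

In free energy the barrier is 40.5 kcal/mol for the tert-butyl member and 39.3 kcal/mol for the pentafluorophenyl member; the gap is 1.2 kcal/mol, and the lower barrier is the pentafluorophenyl member's.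

The barriers move by -1.7 kcal/mol for the tert-butyl member and by -2.2 kcal/mol for the pentafluorophenyl member between electronic energy and free energy; the pentafluorophenyl member's barrier less the tert-butyl member's makes a gap of -0.7 kcal/mol before the change and of -1.2 kcal/mol after, a move of 0.5 kcal/mol.

Over 160 counted pairs, made of 145 reactions of this class, a gap moves by 0.3 kcal/mol in the median where a barrier moves by 1.4 kcal/mol (sizes alone), and by 0.5 kcal/mol or less in eight pairs of ten; of the 41 pairs with a called gap in electronic energy the order is the same in free energy for 29, the other way round for none and too close to call for 12; this pair is one of those counted.

Turning to a further pair of the class, the gap in free energy is usually found within 0.5 kcal/mol of the gap in electronic energy; a barrier by itself moves by 1.4 kcal/mol in the median, at least twice as far as a gap (0.3 kcal/mol); none of these numbers says how accurate the harmonic treatment is.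

This pair's gap moves by 0.5 kcal/mol, within the allowance of 0.5 kcal/mol; and an order that cannot be called in electronic energy is called in free energy: the lower barrier is the pentafluorophenyl member's.

How often such an estimate holds was counted on some computed cases of the class; for further cases it may hold less often.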